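How high is the barrier to the turn in this amide? `COc1ncc(C(F)(F)F)cc1CO[C@H]1[C@H](C(C)(C)C)[C@@H:4](C(=O)O)[N:5]([C:3](=[O:6])[C@H:7]2OCCC[CH2:2]2)[C@H:1]1c1ccccc1C1CC1` No bond forms or breaks: this is a rotation about the carbon-nitrogen bond of a tertiary amide. The moving part is C3-N5: N5 belongs to a five-membered ring and carries C4, which bears the carboxylic acid, and C1, which bears a phenyl ring with a cyclopropyl group beside the link. The numbers come from OrbMol v2, a neural network potential. C3 holds O6 and C7, a ring carbon next to the oxygen of a six-membered ether ring. Before the turn C4 stands on the side of O6, and after the turn C1 does.

The forecast began from the cost of breaking amide resonance, weighed for a tertiary amide bond inside a crowded, proline-like ring. It reasoned that the branched carbons C4, C1 and C7 already push the amide slightly out of plane, which lowers that cost, while the saddle point is crowded too. It gave the start one clear advantage: with C4 on the side of O6, the acid hydrogen can reach O6 in a hydrogen-bonded ring, and losing that bond on the way up adds to the barrier. After the turn, it judged, the acid lies near the ether ring and can bond only to the weaker ether oxygen, while the aryl group gains some relief away from C7, which left the final form a little higher. At the saddle point it pictured the nitrogen lone pair out of conjugation, with N5 pyramidalizing and C3-N5 lengthening. On these grounds it committed to a barrier about the usual cost of a gas-phase amide rotation.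

Gas-phase electronic energy is meant, and barriers count from the first minimum. The calculation gives a barrier of 19.9 kcal/mol. Only one starting conformer was followed. On the barrier the forecaster said 19.0 kcal/mol, which is 0.9 kcal/mol too low. Counted from the start, the final form is 5.3 kcal/mol higher, which leaves a return barrier of 14.6 kcal/mol. The forecast of 3.0 kcal/mol for end minus start was 2.3 kcal/mol too low. C3-N5 is 1.36 Å before the turn, 1.44 Å at the saddle point and 1.36 Å after the turn. The forecast of 1.44 Å for the axis at the saddle point met the computed value. The torsion angles trace the path. The torsion angle O6-C3-N5-C1 is about 170° before the turn, 54° at the saddle point and about -5° after the turn. Before the turn the torsion angle O6-C3-N5-C4 is about 10°, at the saddle point -72°, after the turn about -165°. At the saddle point both groups on N5 lean toward O6, one on each face of the carbonyl plane. Before the turn the total of the bond angles around N5 is 357°, at the saddle point about 335°, after the turn 357°. A second saddle point, with the pyramid at nitrogen inverted, was not sought. A turn about C3-C7 comes with the motion: the torsion N5-C3-C7-C2 moves from about -160° through -64° at the saddle point to about -95°. C3-C7 moves from 1.53 Å through 1.51 Å at the saddle point to 1.53 Å. The potential imitates ωB97M-V/def2-TZVPD.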